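The reacting atoms and what sits on them stand in the reaction as drawn, `COC(=O)[c:9]1c(=O)o[cH:6][cH:5][cH:4]1.c1coc([CH:3]=[CH2:7])n1>>COC(=O)[C@@:9]12C(=O)O[C@@H:6]([CH:5]=[CH:4]1)[C@H:3](c1ncco1)[CH2:7]2`.

As drawn, from left to right, this step is a Diels-Alder reaction of a 2-pyrone with an alkene.

What surrounds the reacting carbons of the pyrone? Its ring has six atoms: C9, C4, C5, C6, the ring oxygen and the lactone carbonyl carbon. C9 carries the methyl ester group and is bonded to the lactone carbonyl carbon, so two carbonyl groups sit directly on it. C6, at the other end of the four-carbon stretch C9, C4, C5, C6, carries one hydrogen and is bonded to the ring oxygen. C4 and C5 each carry one hydrogen.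

What surrounds the reacting carbons of the alkene? C3 carries one hydrogen and the oxazole ring, which is joined through its carbon between oxygen and nitrogen. C7 is the methylene end, with two hydrogens and no other group.

Which atoms become bonded? The C9-C7 bond forms between the methylene end and the ester-bearing carbon. The new C6-C3 bond joins the oxazole-bearing carbon to the carbon next to the ring oxygen. No bond breaks.

What becomes of the bonds already there? In the pyrone, C9-C4 drops to a single bond, C5-C6 drops to a single bond, and C4-C5 rises to a double bond. In the alkene, C7-C3 drops to a single bond.

What is new in the product? A six-membered carbon ring now runs through C9, C4, C5, C6, C3 and C7, and the lactone link of carbonyl carbon and ring oxygen spans it from C9 to C6, so the product is bicyclic. C9 now bears the ester group, the lactone carbonyl carbon, C4 and C7, and no hydrogen.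

Both barriers count from the separated molecules, at B3LYP-D3(BJ)/def2-SVP, with geometries and harmonic frequencies of that level, as ideal gases at 298.15 K and 1 atm each; in this class two molecules meet at the saddle point. A Gibbs free energy of activation adds to the electronic barrier the changes in zero-point energy, thermal enthalpy and, times minus the temperature, entropy. A correction of +15.3 kcal/mol leads from 14.3 kcal/mol in electronic energy to 29.6 kcal/mol in free energy. Two molecules become one unit at the saddle point, so free motion turns into vibration: the entropy term alone comes to +14.6 kcal/mol. Four in five of 34 counted reactions of the class show a correction from +14.8 kcal/mol to +16.1 kcal/mol, median +15.5 kcal/mol; here it lies inside that range. Adding 15.5 kcal/mol to the electronic barrier of each of these reactions gave the one in free energy to within 0.7 kcal/mol in at least four cases in five: the margin to keep. Here: 29.8 kcal/mol by the sum, 29.6 kcal/mol by the calculation: 0.2 kcal/mol apart, inside the margin.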